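Hand a synthetic chemist a drawing and no computer, and that is where this forecast began: the forecaster saw the structures, the bonds that change, the level and the medium, and no number from the calculation. The drawing is `COC(OC)/[C:3](C)=[S+:2]/[O-:9].FC(F)(F)[C:5]#[CH:6]>>COC(OC)[C@:3]1(C)[S:2][O:9][CH:6]=[C:5]1C(F)(F)F`. The step drawn here, read from left to right, is a 1,3-dipolar cycloaddition of a sulfine (a thiocarbonyl oxide) to an alkyne. Partner A is `COC(OC)/[C:3](C)=[S+:2]/[O-:9]`, which bears S2, C3 and O9, and partner B is `[CH:6]#[C:5]C(F)(F)F`, which bears C5 and C6.

Start with what the drawing shows. In partner A, S2 is bonded to both C3 and O9, and C3 also carries a methyl group and a dimethoxymethyl group. In partner B, C5 carries the trifluoromethyl group and C6 carries the one hydrogen. Two new bonds form, C3-C5 and O9-C6, and they close a ring of five atoms with S2 in it. C3-S2 drops to a single bond, and the triple bond of partner B ends as the double bond of the ring.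

From these structures the forecaster reasoned that O9 should be the nucleophilic end of partner A because it bears the negative charge. It reasoned that C6 should be the electrophilic carbon of partner B because attack there would put developing negative charge next to the trifluoromethyl group on C5. O9-C6 would then be the tighter of the two contacts at the transition state. C3-C5 should stay long because it joins a carbon bearing a methyl and a dimethoxymethyl group to the carbon bearing the trifluoromethyl group. On the barrier, the forecaster argued that an alkyne should cost energy as it gives up its linear shape in a forming ring. The forecaster thought that the quaternary centre forming at C3 should add a further penalty. It reasoned that the polarization from the trifluoromethyl group and the anionic oxygen should lower the cost. The forecaster concluded that the barrier above the pre-reaction complex should reflect both sides. The forecaster concluded that the transition state should be central because one bond would be developed and the other still open.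

Now the optimised saddle point, beginning with the new carbon-carbon contact: it has C3-C5 measuring 2.36 Å at the transition state. The forecast of 2.45 Å for C3-C5 is 0.09 Å longer than the calculated value and counts as a hit. The oxygen side of the ring has O9-C6 measuring 2.01 Å. The forecast of 2.05 Å for O9-C6 is 0.04 Å longer than the calculated value and counts as a hit. Once the ring is closed, the structure has C3-C5 measuring 1.53 Å at the product end of the path and O9-C6 measuring 1.33 Å.

How far have the bonds come at the saddle point? By bond order is meant the Wiberg bond order in the IAO basis, by charge the IAO charge, at B3LYP-D3(BJ)/def2-SVP. The two new contacts carry C3-C5 with a bond order of 0.27 at the transition state and O9-C6 with a bond order of 0.37. The bonds of the old framework carry C3-S2 with a bond order of 1.36, C5-C6 with a bond order of 2.45 and S2-O9 with a bond order of 1.13. C3-C5 has made 28% of its change in bond order, and O9-C6 has made 31% of its change in bond order. The two forming bonds have made 29% of their change in bond order on average. At the transition state, O9-C6 and C3-C5 are about equally far along, and the calculation assigns a synchronicity of 0.94 at the transition state. The path has a single stage. The blind forecast that the transition state would be central does not hold: this is an early transition state.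

Between the two molecules, electrons move as well. Partner A has given up 0.08 e of charge at the transition state, and partner B has taken up 0.08 e of charge at the transition state.

That leaves the energy of the climb. Energies are given in electronic energy at ωB97M-V/def2-TZVP//B3LYP-D3(BJ)/def2-SVP in the gas phase, unless something else is named, and a barrier is counted from the complex of the two partners. The climb can be split into what each partner pays and what the contact between them returns. The 13.9 kcal/mol of electronic energy to distort partner A, the 11.8 kcal/mol of electronic energy to distort partner B and the electronic interaction energy of -17.9 kcal/mol between them add up to the barrier of 7.8 kcal/mol in electronic energy above the separated molecules at B3LYP-D3(BJ)/def2-SVP in the gas phase. Beside that figure stands a barrier in electronic energy above the complex of the two partners at B3LYP-D3(BJ)/def2-SVP in the gas phase that comes to 18.2 kcal/mol. One caution: in a basis of this size each partner borrows the other's basis functions once the two are close, which lowers the complex and the transition state by a few kcal/mol against the separated molecules (basis-set superposition). Two continuum media give a further view of that climb. Going from the gas phase to the SMD (solvation model based on density) continuum model of toluene at B3LYP-D3(BJ)/def2-SVP, in electronic energy, raises the barrier, counted from the separated molecules, by 1.9 kcal/mol, and going from the gas phase to the SMD (solvation model based on density) continuum model of acetonitrile at B3LYP-D3(BJ)/def2-SVP, in electronic energy, raises the barrier, counted from the separated molecules, by 3.2 kcal/mol. For the whole step, the calculation finds a -50.5 kcal/mol reaction energy in electronic energy between the minima at the two ends of the path at ωB97M-V/def2-TZVP//B3LYP-D3(BJ)/def2-SVP in the gas phase.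

The height of the barrier above the complex is the final question. The calculation gives a barrier in electronic energy above the complex of the two partners at ωB97M-V/def2-TZVP//B3LYP-D3(BJ)/def2-SVP in the gas phase that comes to 25.7 kcal/mol. The blind forecast of 21.0 kcal/mol for the barrier in electronic energy above the complex of the two partners at ωB97M-V/def2-TZVP//B3LYP-D3(BJ)/def2-SVP in the gas phase lies 4.7 kcal/mol under the calculated value.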